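`CC(=O)/[CH:4]=[CH:3]/[CH2:1][SiH3:9]`

A silyl group sits on the methylene carbon C1 and an acetyl group sits on the alkene carbon C4 in the reaction as drawn, `CC(=O)/[CH:4]=[CH:3]/[CH2:1][SiH3:9]>>CC(=O)[C@H:4]([CH:3]=[CH2:1])[SiH3:9]`.

What else stands on these atoms? C1 carries two hydrogens beside the silyl group. C3, between C1 and C4, carries one hydrogen and no other group. C4 carries one hydrogen beside the acetyl group. The silicon atom Si9 carries three hydrogens, and its one bond to carbon in the reactant goes to C1.

How are the carbons of the chain linked at the start? C3-C4 is the double bond of the reactant, and C1-C3 is a single bond. The carbonyl carbon of the acetyl group is bonded directly to C4, and a methyl group completes that acetyl group. The carbon-oxygen double bond and the C3-C4 double bond therefore stand on neighbouring carbons. Both structures are neutral and are made of the same atoms.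

The step drawn here, read from left to right, is a 1,3-silyl shift of an allylsilane.

Which bonds change on the way across? Si9-C4 forms and Si9-C1 breaks, and the silyl group passes from C1 to C4. C1-C3 rises to a double bond. C3-C4 drops to a single bond. One bond to silicon is thus made and one is lost, while the carbon chain stays intact.

What does the product bear at these atoms? C4 now holds four different substituents: a hydrogen, the acetyl group, the silyl group and a vinyl group built from C3 and C1. The drawing gives C4 a defined configuration. C1 has become a terminal methylene end with its two hydrogens. C3 keeps its one hydrogen.

Where does the carbonyl group stand in the product? The acetyl group stays on C4 throughout. C4 now stands between the carbonyl carbon and the C1-C3 double bond, and the silicon atom sits on that same carbon, next to the carbonyl carbon.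

Counted from the minimum at the reactant end of the path, the energies are electronic, at B3LYP-D3(BJ)/def2-SVP in the gas phase; how far a bond has come is measured by the share made of its change in Wiberg bond order from end to end of the path. The barrier comes to 43.0 kcal/mol, the reaction energy to +4.2 kcal/mol. The saddle point in numbers: Si9-C4 2.36 Å (bond order 0.23) and Si9-C1 2.43 Å (bond order 0.22).

At the saddle point the two forming and breaking bonds have come 51% of their way on the mean; its class, 45 steps computed alike, has a median of 52%, with eight of ten from 50% to 54%: this step lies at the lower edge of that span, within a point of its end. Halved at the median of their reaction energies, +4.2 kcal/mol, these steps show a median of 51% at the saddle points of the less uphill half and of 53% in the other half: in this class the bonds have come less far at the saddle points of the less uphill steps; this step is of the less uphill half. Three classes, computed alike and ordered by their median reaction energies, each with that median and, behind it, the median of how far the bonds have come at its saddle points: a [4+2] cycloaddition of an alpha-oxoketene with an alkyne to a 4H-pyran-4-one, 102 steps: -58.8 kcal/mol, 24%; a 1,3-shift of boron from carbon to oxygen in an alpha-boryl ketone, 32 steps: -14.0 kcal/mol, 52%; this step's class, 45 steps: +4.2 kcal/mol, 52%. In 0 of every 100 steps of this step's class the bond that stands in Si9-C4's place is further along at the saddle point than the one in Si9-C1's, in 100 the other way round; in 0 the two are level or no call can be made; in this step Si9-C1 is the further along. Eight of ten or more of the steps of this step's class keep within 2 points of its median; allow for as much on a next step of the class; less far the less uphill that next step is.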